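The forecaster in this case had a limited view: the structures, the list of bonds that change, the level, the medium and what was asked; every number of the calculation lay beyond its sight. The step, as drawn, is `N[CH2:7][CH2:3][OH:4].CC(C)(C)[C:1]#[N:5]>>[O:4]=[CH2:3].CC(C)(C)/[C:1](=[N:5]/[H])[CH2:7]N`. Partner A is `N[CH2:7][CH2:3][OH:4]`, which bears H4, C3, O4 and C7, and partner B is `CC(C)(C)[C:1]#[N:5]`, which bears C1 and N5. In partner A, C7 carries the amino group and is joined to C3, and C3 carries O4, the hydroxyl oxygen that bears H4. In partner B, C1 carries the tert-butyl group and is joined to N5 by a triple bond. The bonds C1-C7 and N5-H4 form. The bonds C3-C7 and O4-H4 break. C3-O4 rises to a double bond, and C1-N5 drops to a double bond. C3 and O4 leave as formaldehyde, and C7 with its amino group ends up on C1. The reacting atoms form a ring of six atoms at the transition state.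

The forecaster reasoned that a strong carbon-carbon bond and an oxygen-hydrogen bond would be given up at the saddle point, while the compensating bonds would be only partly formed there. The forecaster argued that the cyano group would be a reluctant acceptor. It expected the tert-butyl group to hamper the approach of C7 to C1. Some help was expected from the amino group on C7 and from the lone pair on O4. The forecaster judged that the costs would outweigh this help. For the geometry, it expected H4 to stand roughly midway between O4 and N5. It expected C1-C7 to remain long at the saddle point. The forecaster reasoned that strong bonds would be exchanged for strong bonds, that the step should be close to thermoneutral, and that the transition state should sit centrally on the path.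

Now the calculation. Here the path runs in one stage, and the transition state has a single imaginary frequency of 1032i cm-1. Of the stretching of the four forming and breaking bonds in the imaginary mode, O4-H4 makes up 58%, and of the stretching of the four forming and breaking bonds in the imaginary mode, N5-H4 makes up 39%.

The energies come next. The level is ωB97M-V/def2-TZVP//B3LYP-D3(BJ)/def2-SVP in the gas phase and the energies are given in electronic energy, unless something else is named; a barrier is counted from the complex of the two partners. One figure for the climb is a 67.3 kcal/mol barrier in electronic energy above the separated molecules at B3LYP-D3(BJ)/def2-SVP in the gas phase. The reference figure for this step is an 87.8 kcal/mol barrier in electronic energy above the complex of the two partners at ωB97M-V/def2-TZVP//B3LYP-D3(BJ)/def2-SVP in the gas phase; the blind forecast of 42.0 kcal/mol for the barrier in electronic energy above the complex of the two partners at ωB97M-V/def2-TZVP//B3LYP-D3(BJ)/def2-SVP in the gas phase lies 45.8 kcal/mol under the calculated value. The step itself comes with a reaction energy of 15.8 kcal/mol in electronic energy between the minima at the two ends of the path at ωB97M-V/def2-TZVP//B3LYP-D3(BJ)/def2-SVP in the gas phase. At this level and between these minima, the step is more uphill than the forecaster's guess of close to thermoneutral.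

What does the climb consist of at the saddle point? The electronic distortion energy of partner A at B3LYP-D3(BJ)/def2-SVP in the gas phase, 97.3 kcal/mol, is larger than that of partner B, 14.3 kcal/mol. Against this cost stands an electronic interaction energy of -44.4 kcal/mol between the two distorted partners at the transition state at B3LYP-D3(BJ)/def2-SVP in the gas phase. On the orbital side, the gap from the HOMO of partner A to the LUMO of partner B at B3LYP-D3(BJ)/def2-SVP, 7.2 eV, is smaller than the gap from the HOMO of partner B to the LUMO of partner A at B3LYP-D3(BJ)/def2-SVP, 10.0 eV.

The geometry of the ring comes next. The carbon-carbon contact between the partners shows a C1-C7 distance of 2.28 Å at the transition state; the forecast of 2.15 Å for C1-C7 is 0.13 Å shorter than the calculated value and counts as a hit. The hydrogen shows an N5-H4 distance of 1.20 Å, and the forecast of 1.25 Å for N5-H4 is 0.05 Å longer than the calculated value and counts as a hit. The two breaking bonds start from a C3-C7 distance of 1.53 Å at the reactant end of the path and an O4-H4 distance of 0.97 Å. At the saddle point they stand at a C3-C7 distance of 2.24 Å at the transition state and an O4-H4 distance of 1.30 Å.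

Charges and bond orders give the remaining measure of how far each change has gone. Charges are IAO charges and bond orders are Wiberg bond orders in the IAO basis, at B3LYP-D3(BJ)/def2-SVP. Partner A has given up 0.08 e of charge at the transition state, and partner B has taken up 0.08 e of charge at the transition state. The bond order of N5-H4 at the transition state, 0.54, is larger than that of C1-C7, 0.30, and the bond order of O4-H4 at the transition state, 0.34, is smaller than that of C3-C7, 0.40. C1-C7 stands at 31% of its change in bond order at the transition state, and N5-H4 stands at 57% of its change in bond order. C3-C7 stands at 59% of its change in bond order, and O4-H4 stands at 59% of its change in bond order. On average the four forming and breaking bonds stand at 52% of their change in bond order, with a synchronicity of 0.87 at the transition state. As to where the saddle point sits on the path, the blind forecast that the transition state would be central holds: this is a central transition state.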